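I look at the groups on the reacting atoms first. The step as drawn is `CC[C:4](=[O:7])/[C:6](F)=[C:3](/C)[O:9][C:1](C)=O>>CC/[C:4]([O:7][C:1](C)=O)=[C:6](\F)[C:3](C)=[O:9]`. C4 carries an ethyl group and a double bond to O7. C6, next to it, carries the fluorine. C3 carries a methyl group and O9. O9 holds the acetyl group through C1. C1 has its own methyl group and its own carbonyl oxygen.

Now the bonds. O7-C1 forms. O9-C1 breaks. C4-C6 rises to a double bond, and so does C3-O9. O7-C4 drops to a single bond. C6-C3 drops to a single bond.

The step drawn here, read from left to right, is a 1,5-shift of an acyl group between the two oxygens of an enol ester of a 1,3-dicarbonyl compound.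

What would one expect from these structures? The forecaster pictured a tight cyclic saddle point with much reorganization of bonds at the acyl carbon. It reasoned that no solvent would stabilize that polarized saddle point. The forecaster judged the net effect of the fluorine on the barrier to be small. It expected all this to make the climb costly.

The two sides should be near-twins. The forecaster reasoned that a ketone bearing the ethyl group would be very slightly better stabilized. It expected an essentially thermoneutral step, tilted slightly uphill.

Now the climb. Barriers are counted from the reactant at its lowest located minimum; unless something else is named they are given in electronic energy, in the gas phase, at ωB97M-V/def2-TZVP//B3LYP-D3(BJ)/def2-SVP.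

I start from the bare saddle point. The calculation finds an 18.0 kcal/mol barrier in electronic energy above the reactant at its lowest located minimum at ωB97M-V/def2-TZVP//B3LYP-D3(BJ)/def2-SVP in the gas phase.

The blind forecast of 30.0 kcal/mol for the barrier in electronic energy above the reactant at its lowest located minimum at ωB97M-V/def2-TZVP//B3LYP-D3(BJ)/def2-SVP in the gas phase came out 12.0 kcal/mol too high.

I go through the other kinds one at a time. Zero-point energy comes in next. With it I write down a 17.6 kcal/mol barrier in electronic energy with zero-point energy above the reactant at its lowest located minimum at ωB97M-V/def2-TZVP//B3LYP-D3(BJ)/def2-SVP in the gas phase. Thermal terms are the next addition. Here I note a 17.2 kcal/mol barrier in enthalpy above the reactant at its lowest located minimum at ωB97M-V/def2-TZVP//B3LYP-D3(BJ)/def2-SVP in the gas phase. Free energy is the next kind. I commit to an 18.2 kcal/mol barrier in free energy (harmonic, 1 atm) above the reactant at its lowest located minimum at ωB97M-V/def2-TZVP//B3LYP-D3(BJ)/def2-SVP in the gas phase. The low modes can be treated differently. That treatment gives an 18.3 kcal/mol barrier in free energy (low modes after Grimme, 1 atm) above the reactant at its lowest located minimum at ωB97M-V/def2-TZVP//B3LYP-D3(BJ)/def2-SVP in the gas phase.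

The standard state is left. For dissolved species, the standard state of a free energy is a reference concentration, a molar one, in place of the reference pressure of a gas. The two barriers there are an 18.2 kcal/mol barrier in free energy (harmonic, 1 M) above the reactant at its lowest located minimum at ωB97M-V/def2-TZVP//B3LYP-D3(BJ)/def2-SVP in the gas phase and an 18.3 kcal/mol barrier in free energy (low modes after Grimme, 1 M) above the reactant at its lowest located minimum at ωB97M-V/def2-TZVP//B3LYP-D3(BJ)/def2-SVP in the gas phase.

Where does the count start? This path offers a second starting point. On that count I have a 16.9 kcal/mol barrier in electronic energy above the minimum at the reactant end of the path at ωB97M-V/def2-TZVP//B3LYP-D3(BJ)/def2-SVP in the gas phase.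

Where does the step lead? For the two sides I write down a 0.4 kcal/mol reaction energy in electronic energy between the separate, relaxed molecules of the two sides at ωB97M-V/def2-TZVP//B3LYP-D3(BJ)/def2-SVP in the gas phase.

The blind forecast of 1.0 kcal/mol for the reaction energy in electronic energy between the separate, relaxed molecules of the two sides at ωB97M-V/def2-TZVP//B3LYP-D3(BJ)/def2-SVP in the gas phase came out 0.6 kcal/mol too high, which counts as a hit.

The two ends of the path remain. The calculation has a -0.7 kcal/mol reaction energy in electronic energy between the minima at the two ends of the path at ωB97M-V/def2-TZVP//B3LYP-D3(BJ)/def2-SVP in the gas phase. Beside it I set a -0.6 kcal/mol reaction energy in electronic energy between the minima at the two ends of the path at B3LYP-D3(BJ)/def2-SVP in the gas phase.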